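`[N-:2]=[N+:1]=[O:8].COc1cccc(C[C:9]#[CH:3])c1`

The ring of five reacting atoms at the saddle point takes in O8, N1, N2, C9 and C3: `[N-:2]=[N+:1]=[O:8].COc1cccc(C[C:9]#[CH:3])c1>>COc1cccc(C[c:9]2[n:2][n:1][o:8][cH:3]2)c1`.

The step drawn here, read from left to right, is a 1,3-dipolar cycloaddition of nitrous oxide to an alkyne.

Nitrous oxide is a chain of three atoms, drawn with the double bonds O8-N1 and N1-N2. N1, at the centre, carries the positive formal charge, and N2, at one end, carries the negative one, with O8 at the other end. The alkyne is terminal: C3 carries a hydrogen, and C9 carries a methylene group that links it to a benzene ring. That benzene ring has a methoxy group meta to the methylene group. Two bonds form: O8-C3, which joins the oxygen to the hydrogen-bearing alkyne carbon, and N2-C9, which joins the terminal nitrogen to the alkyne carbon with the methylene group. The product has a new five-membered ring, drawn as aromatic, that contains C3-C9, O8-N1 and N1-N2 as ring bonds. In it, C3 bears O8 and its hydrogen, C9 bears N2 and the methylene group, and no formal charge remains.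

One level throughout, B3LYP-D3(BJ)/def2-SVP, gas phase, geometries and harmonic frequencies included; in this class two molecules meet at the saddle point; each barrier is taken from the separated molecules. To the electronic barrier is added the change in zero-point energy, the energy that a molecule's vibrations keep even at absolute zero. On this step a correction of +0.6 kcal/mol links the electronic barrier, 23.6 kcal/mol, to the barrier with zero-point energy, 24.2 kcal/mol. In the 119 steps counted for this class the median correction is +0.6 kcal/mol, four in five from +0.5 kcal/mol to +0.7 kcal/mol; this step's correction lies inside that range. To estimate a further step of this class, add 0.6 kcal/mol to its electronic barrier and expect to be within 0.1 kcal/mol, as for at least four in five counted steps. Applied here the rule yields 24.2 kcal/mol, the calculation 24.2 kcal/mol; that leaves 0.0 kcal/mol, which is inside the margin.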